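At the reactant end of the path nothing has yet changed in the drawing of either partner. The step as drawn is `C[C:8]#[N+:9][S-:5].[CH2:4]=[O:6]>>C[C:8]1=[N:9][S:5][CH2:4][O:6]1`. The left-hand partner is a chain of four heavy atoms: a methyl group on C8, C8 joined to N9 by a triple bond, and N9 joined to S5. N9 carries the formal positive charge and S5 the formal negative charge. The right-hand partner is a carbonyl compound, with C4 doubly bonded to O6 and two hydrogens on C4.

The right-hand side of the arrow carries no formal charge. Its molecule is a five-membered ring. That ring runs from C8 through N9, S5, C4 and O6 back to C8, and the methyl group stays on C8. Two bonds form: C8-O6 and S5-C4. The sulfur end of the chain is joined to the carbon of the carbonyl group, and the carbon end of the chain to its oxygen. C8-N9, drawn triple on the left, is drawn double on the right, and O6-C4 drops to a single bond. The step drawn here, read from left to right, is a 1,3-dipolar cycloaddition of a nitrile sulfide to a carbonyl group.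

The drawing leaves open how energy and bonds run between those two ends. Following them takes two conventions. Unless the sentence names something else, read every energy as electronic energy at B3LYP-D3(BJ)/def2-SVP in the gas phase and every barrier as measured from the complex of the two partners. Charges are IAO charges and bond orders are Wiberg bond orders in the IAO basis.

With those in hand, at what distances do C8 and O6, and S5 and C4, stand near the start of the stretch in which the bonds change? At 3% of the stretch of the path in which the bonds change, the electronic energy at B3LYP-D3(BJ)/def2-SVP in the gas phase is 1.9 kcal/mol above the complex of the two partners, with C8-O6 at 2.48 Å (bond order 0.04), S5-C4 at 2.82 Å (0.15).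

The path has a single stage. Where does the transition state lie? The transition state lies at 45% of the stretch of the path in which the bonds change.

How high is it? The climb comes out as a 7.7 kcal/mol barrier at B3LYP-D3(BJ)/def2-SVP in the gas phase, in electronic energy, above the complex of the two partners. A second calculation on the same structure gives an 8.3 kcal/mol barrier at ωB97M-V/def2-TZVP//B3LYP-D3(BJ)/def2-SVP in the gas phase, in electronic energy, above the complex of the two partners.

How far have the two forming bonds come there in bond order? At the transition state the two forming bonds stand, on average, at 32% of their change in bond order; under 40% counts as early and over 60% as late, so it is early; the per cent of the stretch measures something else, the place on the way.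

Which lengths and bond orders do C8-O6 and S5-C4 reach toward the close of the stretch? At 97% of the stretch of the path in which the bonds change, the electronic energy at B3LYP-D3(BJ)/def2-SVP in the gas phase is 21.8 kcal/mol below the complex of the two partners, with C8-O6 at 1.40 Å (bond order 0.99), S5-C4 at 2.09 Å (0.88). At 97% of that stretch the path is not yet at its end: the energy there lies 6.5 kcal/mol above the minimum at the product end of the path. The calculation gives a reaction energy of -28.3 kcal/mol at B3LYP-D3(BJ)/def2-SVP in the gas phase, in electronic energy, between the minima at the two ends of the path. For steps much like this one the more reliable ωB97M-V/def2-TZVP puts the reaction energy about 10 kcal/mol lower than B3LYP-D3(BJ)/def2-SVP does, which would make it about -38 kcal/mol for this step.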